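The reacting atoms of `CO[C:6](=[O:3])[N-:9][N+:1]#[C:7]c1cc(F)cc(F)c1>>CO[c:6]1[o:3][c:7](-c2cc(F)cc(F)c2)[n:1][n:9]1` carry two groups: a methoxy group on the carbonyl carbon C6 and a difluorophenyl group on the terminal carbon C7 of the nitrile imine. The two fluorine atoms of that group stand meta to its bond to C7. The step drawn here, read from left to right, is a ring closure of an N-acyl nitrile imine to a 1,3,4-oxadiazole. The ring closes through the carbonyl oxygen of the alkoxycarbonyl group on nitrogen, not through that group's alkoxy oxygen. The reactant is an open chain that runs from O3 through C6, N9 and N1 to C7. Its formal charges sit on two neighbouring nitrogens, minus on N9 and plus on N1, and the molecule as a whole is neutral. C6-O3 is drawn as a double bond, N9-C6 as a single bond and C7-N1 as a triple bond. The product is a neutral oxadiazole with a five-membered ring and no formal charges. The one new bond is C7-O3, which joins the two ends of the chain. The step breaks no bond between two atoms. With the ring written in localised double bonds, C6-O3 drops to a single bond, N9-C6 rises to a double bond and C7-N1 drops to a double bond. O3 has one bonded neighbour in the reactant and two in the product, and C7 has two in the reactant and three in the product. For both reaction energies the reactant side's energy is taken off the product side's: a difference between the reactant and the product, each at its lowest located minimum; the level is B3LYP-D3(BJ)/def2-SVP in the gas phase, for geometries and harmonic frequencies too; in this class one molecule becomes another. This step's reaction energy: -23.2 kcal/mol in electronic energy, -21.6 kcal/mol with zero-point energy; the correction is +1.6 kcal/mol. Every vibration keeps some energy even at absolute zero, its zero-point energy; as many molecules leave as entered, and what changes is how stiff the vibrations are. Over 14,077 computed steps of every class in which one molecule becomes another (up to 26 non-hydrogen atoms), 0.0 kcal/mol is the median correction, and from -0.9 kcal/mol to +1.8 kcal/mol lie four in five; without a class to go by, the estimate is the electronic reaction energy itself, give or take 1.8 kcal/mol. For the 134 steps counted in this class alone the correction has a median of +1.6 kcal/mol and spans +1.5 kcal/mol to +1.9 kcal/mol in four cases of five; this step's own correction lies inside that range. Knowing the class sharpens the estimate: add 1.6 kcal/mol to the electronic reaction energy of a further step to reach the one with zero-point energy, margin 0.3 kcal/mol, as far as that range reaches from the median; a margin here is on the correction alone, not on the reaction energy's own accuracy. On this step the coarser rule adds nothing: -23.2 kcal/mol against -21.6 kcal/mol computed, 1.6 kcal/mol apart, inside the coarser rule's margin of 1.8 kcal/mol. The class's rule on this step: -23.2 kcal/mol plus 1.6 kcal/mol gives -21.6 kcal/mol, which is the computed value to the tenth; here the class's rule comes nearer. On the same geometries the more reliable ωB97M-V/def2-TZVP gives this step an electronic reaction energy of -32.2 kcal/mol.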